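`O=C1CC[N+:2](=[CH2:4])[N-:8]1.C1C[C:7](=[O:6])CCO1`

Two ring molecules meet here, and the groups on their reacting atoms can be read off the drawing. In the ring with two nitrogens, N2 carries the formal positive charge and a double bond to the methylene carbon C4, which bears two hydrogens. Its ring neighbour N8 carries the formal negative charge and is bonded to the ring carbonyl carbon. The other molecule is a six-membered ring with one ring oxygen. Its carbonyl carbon C7 stands opposite that ring oxygen, with a ring methylene group on each side, and O6 is the carbonyl oxygen.

The reaction as drawn is `O=C1CC[N+:2](=[CH2:4])[N-:8]1.C1C[C:7](=[O:6])CCO1>>O=C1CC[N:2]2[CH2:4][O:6][C:7]3(CCOCC3)[N:8]12`.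

As drawn, from left to right, this step is a 1,3-dipolar cycloaddition of an azomethine imine to a carbonyl group.

Two bonds form: C4-O6 joins the methylene carbon to the carbonyl oxygen, and N8-C7 joins the negatively charged nitrogen to the carbonyl carbon. C4-N2 drops to a single bond, and O6-C7 drops to a single bond. The drawn product has a new five-membered ring, which shares its nitrogen-nitrogen bond with the old ring and one carbon with the six-membered ring.

The setting, unless another is named: electronic energy, B3LYP-D3(BJ)/def2-SVP, the gas phase, with a barrier measured from the complex of the two partners. Bond orders are Wiberg bond orders in the IAO basis. The pairs of atoms to watch are C4 with O6 and N8 with C7. 2% into the stretch of the path in which the bonds change, the electronic energy at B3LYP-D3(BJ)/def2-SVP in the gas phase stands at 5.0 kcal/mol above the complex of the two partners; C4-O6 is 2.62 Å long (bond order 0.04), N8-C7 is 2.55 Å long (0.07). The path has a single stage.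

Where does the transition state lie? The transition state comes at 61% of the stretch of the path in which the bonds change.

What lengths and bond orders do C4-O6 and N8-C7 have at that point? 61% into the stretch of the path in which the bonds change, the electronic energy at B3LYP-D3(BJ)/def2-SVP in the gas phase stands at 16.6 kcal/mol above the complex of the two partners; C4-O6 is 1.91 Å long (bond order 0.41), N8-C7 is 2.03 Å long (0.41).

How far have the two forming bonds changed at the transition state? The two forming bonds have made 43% of their change in bond order at the transition state, on average: by that measure (under 40% early, over 60% late) it is central; where it lies on the way, in per cent of the stretch, is another measure.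

How high does the transition state stand? The calculation finds a barrier that comes to 16.6 kcal/mol in electronic energy above the complex of the two partners at B3LYP-D3(BJ)/def2-SVP in the gas phase. Beside it stands a barrier that comes to 16.2 kcal/mol in electronic energy above the complex of the two partners at ωB97M-V/def2-TZVP//B3LYP-D3(BJ)/def2-SVP in the gas phase.

The other side of the transition state brings the same two bonds, C4-O6 and N8-C7, into view. 99% into the stretch of the path in which the bonds change, the electronic energy at B3LYP-D3(BJ)/def2-SVP in the gas phase stands at 4.8 kcal/mol below the complex of the two partners; C4-O6 is 1.43 Å long (bond order 0.92), N8-C7 is 1.57 Å long (0.87). The point at 99% of that stretch is not the path's end: its energy stands 5.3 kcal/mol above the minimum at the product end of the path. For the whole step the calculation puts down a reaction energy of -10.1 kcal/mol in electronic energy between the minima at the two ends of the path at B3LYP-D3(BJ)/def2-SVP in the gas phase.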